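Across `COc1cccc([C:8](=[O:9])/[CH:4]=[CH:1]\[O:2][C:5](C)=O)c1>>COc1cccc(/[C:8]([O:9][C:5](C)=O)=[CH:4]/[CH:1]=[O:2])c1`, the bond to be made is O9-C5 and the bond to be broken is O2-C5. The step drawn here, read from left to right, is a 1,5-shift of an acyl group between the two oxygens of an enol ester of a 1,3-dicarbonyl compound.

In the reactant, C8 is a ketone carbon: it carries O9 as its carbonyl oxygen, a benzene ring and C4. The benzene ring has a methoxy group meta to C8. C4 and C1 are joined by a carbon-carbon double bond, and each of them bears one hydrogen. C1 also bears O2, the enol oxygen, and the double bond is drawn with C8 and O2 on the same side. O2 has two single bonds, to C1 and to C5, while O9 has its double bond to C8. The chain O9, C8, C4, C1, O2 runs through five atoms, with the two oxygens at its ends. C5 is the carbonyl carbon of an acetyl group and keeps its methyl group and its own carbonyl oxygen through the step. The benzene ring and its methoxy group also stand outside the bonds that change.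

As C5 passes from O2 to O9, C8-C4 rises to a double bond and C1-O2 rises to a double bond, while O9-C8 drops to a single bond and C4-C1 drops to a single bond. Reactant and product are isomers. The product, `COc1cccc(/[C:8](=[CH:4]/[CH:1]=[O:2])[O:9][C:5](C)=O)c1`, is an enol ester of the other carbonyl group: C8 now bears the acetylated oxygen O9 on its new double bond to C4, drawn with O9 and C1 on the same side, and C1 is an aldehyde carbon.

The geometries come from B3LYP-D3(BJ)/def2-SVP; the barriers, electronic energies in the gas phase, count from the reactant at its lowest located minimum. Between M06-2X/def2-TZVP and ωB97M-V/def2-TZVP this step's barrier moves by -2.2 kcal/mol: from 18.3 kcal/mol to 16.1 kcal/mol. Its class, 160 steps computed alike, has a median of -2.1 kcal/mol for that change, with eight of ten from -2.6 kcal/mol to -1.7 kcal/mol: this step lies inside that span. A next step of this class computed alike: its barrier at M06-2X/def2-TZVP plus the class's median, give or take 0.5 kcal/mol, is what to expect at ωB97M-V/def2-TZVP: it held in eight of ten or more of these steps. Tried on this step: 16.2 kcal/mol expected, 16.1 kcal/mol found at ωB97M-V/def2-TZVP: off by 0.1 kcal/mol, inside the allowance.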